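What is the barrier of the step `C[C:4](c1ccc(F)cc1)=[CH2:1].C[C:3](=[O:5])[O:6][OH:7]>>C[C@@:4]1(c2ccc(F)cc2)[CH2:1][O:7]1.C[C:3]([OH:5])=[O:6]`, and how far does that number differ when the structures are kept and only the level of theory is exchanged?

The two alkene carbons carry different groups. C1 is a methylene end with two hydrogens, while C4 bears a methyl group and a phenyl ring with fluorine in the para position. In the peracid, O7 carries H7 and is joined to O6, and O6 sits on the carbonyl carbon C3, which also bears a methyl group and the carbonyl oxygen O5.

Comparing the two sides of the arrow, O7 ends bonded to both alkene carbons: C1-O7 and C4-O7 form. O7-O6 breaks and O7-H7 breaks, and the new bond H7-O5 forms on the carbonyl oxygen. C1-C4 drops to a single bond, C3-O5 drops to a single bond, and O6-C3 rises to a double bond. The product `C[C@@]1(c2ccc(F)cc2)CO1` holds a three-membered ring, and `CC(=O)O` is the other product.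

As drawn, from left to right, this step is an epoxidation of an alkene by a peracid (the Prilezhaev reaction).

The saddle point and the minima on both sides were optimised at B3LYP-D3(BJ)/def2-SVP, and every other level below is a single point on those structures. What does going from the geometry's own level to each of the other three do to the barrier? Unless something else is named, an energy here is an electronic energy at B3LYP-D3(BJ)/def2-SVP in the gas phase and a barrier is counted from the separated molecules.

Take first the level with the same functional and another basis set: from B3LYP-D3(BJ)/def2-SVP to B3LYP-D3(BJ)/6-31G(d)//B3LYP-D3(BJ)/def2-SVP the barrier, counted from the separated molecules, falls by 1.8 kcal/mol; both barriers are in electronic energy in the gas phase. Next stands a level with another functional: from B3LYP-D3(BJ)/def2-SVP to ωB97X-D/6-311+G(d,p)//B3LYP-D3(BJ)/def2-SVP the barrier, counted from the separated molecules, rises by 8.8 kcal/mol; both barriers are in electronic energy in the gas phase. That functional with its remaining basis set comes last: from B3LYP-D3(BJ)/def2-SVP to ωB97X-D/def2-TZVP//B3LYP-D3(BJ)/def2-SVP the barrier, counted from the separated molecules, rises by 11.6 kcal/mol; both barriers are in electronic energy in the gas phase.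

How high, then, are the barriers themselves? Keeping the structures of the saddle point and of the minima on both sides as B3LYP-D3(BJ)/def2-SVP gave them, the barrier in electronic energy above the separated molecules in the gas phase is 10.1 kcal/mol at B3LYP-D3(BJ)/def2-SVP, 8.3 kcal/mol at B3LYP-D3(BJ)/6-31G(d), 18.9 kcal/mol at ωB97X-D/6-311+G(d,p) and 21.7 kcal/mol at ωB97X-D/def2-TZVP.

And what is the reaction energy of the step at each level? The geometry's own level gives a -48.4 kcal/mol reaction energy between the separate, relaxed molecules of the two sides, in electronic energy at B3LYP-D3(BJ)/def2-SVP in the gas phase. With the other basis set comes a -46.3 kcal/mol reaction energy between the separate, relaxed molecules of the two sides, in electronic energy at B3LYP-D3(BJ)/6-31G(d)//B3LYP-D3(BJ)/def2-SVP in the gas phase. The next level yields a -53.1 kcal/mol reaction energy between the separate, relaxed molecules of the two sides, in electronic energy at ωB97X-D/6-311+G(d,p)//B3LYP-D3(BJ)/def2-SVP in the gas phase. The remaining level yields a -51.2 kcal/mol reaction energy between the separate, relaxed molecules of the two sides, in electronic energy at ωB97X-D/def2-TZVP//B3LYP-D3(BJ)/def2-SVP in the gas phase.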